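`COC(=O)[N-:9][N+:3](C)=[CH2:1].COC(=O)OC[C:8]#[CH:4]`

Notes on this step. Bonds to make: C1-C8 and N9-C4. Nothing is drawn as breaking outright, but C1-N3 drops to a single bond and C8-C4 goes from triple to double. The step as drawn: `COC(=O)[N-:9][N+:3](C)=[CH2:1].COC(=O)OC[C:8]#[CH:4]>>COC(=O)OC[C:8]1=[CH:4][N:9](C(=O)OC)[N:3](C)[CH2:1]1`

The step drawn here, read from left to right, is a 1,3-dipolar cycloaddition of an azomethine imine to an alkyne.

Reading the structures on the left: N3 carries the positive formal charge, a methyl group and a double bond to the methylene carbon C1. N9 carries the negative formal charge and a methoxycarbonyl group, and it is bonded to N3. The reacting ends of this molecule are C1 and N9, with N3 between them. The other molecule is a terminal alkyne: C4 bears the hydrogen, and C8 bears a methylene group linked through oxygen to a methyl carbonate unit. In the drawing C1 goes to the substituted carbon C8, and N9 goes to the terminal carbon C4.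

The product as drawn holds a five-membered ring with two neighbouring nitrogens and one carbon-carbon double bond. Both formal charges are gone there. The methoxycarbonyl group stays on N9 and the methyl group stays on N3. That is all the drawing says; now the path.

Conventions for everything below: energies are given in electronic energy at B3LYP-D3(BJ)/def2-SVP in the gas phase and a barrier is counted from the complex of the two partners, unless something else is named. Also, the charges are IAO charges and the bond orders are of Wiberg's kind, in the IAO basis.

Keep an eye on C1-C8 and N9-C4. In the calculation, 26% of the way along the stretch of the path in which the bonds change, the electronic energy at B3LYP-D3(BJ)/def2-SVP in the gas phase lies 9.8 kcal/mol above the complex of the two partners; C1-C8 measures 2.42 Å (bond order 0.18), N9-C4 measures 2.30 Å (0.19).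

Where does the transition state lie? 35% of the stretch of the path in which the bonds change lies before the transition state. How far have the bond changes come there? Judged by how far the bond changes have come at the transition state, 25% on average (under 40% early, over 60% late), the transition state is early; the per cent of the stretch says where it lies on the way, which is another measure.

How high is the barrier? The calculation gives a barrier of 10.4 kcal/mol above the complex of the two partners, in electronic energy at B3LYP-D3(BJ)/def2-SVP in the gas phase. Beside it stands a barrier of 14.1 kcal/mol above the complex of the two partners, in electronic energy at ωB97M-V/def2-TZVP//B3LYP-D3(BJ)/def2-SVP in the gas phase. The path runs in one stage.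

Back to C1-C8 and N9-C4 once more. In the computed path, 77% of the way along the stretch of the path in which the bonds change, the electronic energy at B3LYP-D3(BJ)/def2-SVP in the gas phase lies 18.7 kcal/mol below the complex of the two partners; C1-C8 measures 1.70 Å (bond order 0.86), N9-C4 measures 1.81 Å (0.78).

The point at 77% of that stretch is not the path's end: its energy stands 41.7 kcal/mol above the minimum at the product end of the path. The step comes to a -60.4 kcal/mol reaction energy between the minima at the two ends of the path, in electronic energy at B3LYP-D3(BJ)/def2-SVP in the gas phase.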